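How far along its path does the saddle point of this step lie, and does the step stand with the others of its class?

Start with the groups on and next to the reacting atoms, as the reaction draws them: `O=[N+]([O-])[C:6]1=[CH:3][C@@H:1]2O[C@H:4]1[CH:2]=[CH:9]2>>O=[N+]([O-])[c:6]1[cH:3][cH:1]o[cH:4]1.[CH:9]#[CH:2]`. As drawn, from left to right, this step is a retro-Diels-Alder loss of an alkyne from a 7-oxanorbornadiene to a furan.

Now take the reactant atom by atom. C1 and C4 are the two bridgehead carbons. Each carries one hydrogen, and each is bonded to the bridging oxygen. Three bridges run between C1 and C4: that oxygen, the two-carbon bridge through C3 and C6, and the two-carbon bridge through C2 and C9. Each carbon bridge holds one double bond, between C3 and C6 in the one and between C2 and C9 in the other.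

The one substituent other than hydrogen is the nitro group. It stands on C6, a carbon that carries no hydrogen and is bonded to C4, so the group is attached right next to one of the bridgeheads. Its nitrogen bears a formal positive charge and one of its oxygens a formal negative charge, and the molecule as a whole is neutral. C3 carries one hydrogen and lies between C6 and C1. On the other bridge, C2 and C9 each carry one hydrogen and nothing else, so the nitro group stands on neither of the two carbons that leave.

Comparing the two sides tells us what has to change. Two bonds break: C1-C9 and C4-C2. These are the two single bonds that tie the bridge of C2 and C9 to the bridgeheads. That pair of carbons departs as the alkyne `[CH:9]#[CH:2]`, and C2-C9, a double bond in the reactant, rises to a triple bond. Nothing new forms between atoms that were apart.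

The remaining atoms make up the furan. The bridging oxygen keeps its bonds to C1 and C4, and these two carbons keep their hydrogens. C1-C3 gains double-bond character, and so does C6-C4. C3-C6 drops to a single bond. The nitro group stays on C6 throughout, and the product is `O=[N+]([O-])c1ccoc1`.

Energies are electronic, at B3LYP-D3(BJ)/def2-SVP in the gas phase, counted from the minimum at the reactant end of the path; how far a bond has come means the share made of its change in Wiberg bond order between the path's two ends. The step has a barrier of 35.5 kcal/mol and a reaction energy of +8.9 kcal/mol. The saddle point in numbers: C1-C9 2.29 Å (bond order 0.33) and C4-C2 2.02 Å (bond order 0.45). At the saddle point the two breaking bonds have come 59% of their way on the mean; its class, 90 steps computed alike, has a median of 60%, with eight of ten from 59% to 62%: this step lies at the lower edge of that span, within a point of its end. Halved at the median of their reaction energies, +11.2 kcal/mol, these steps show a median of 60% at the saddle points of the less uphill half and of 61% in the other half: within a point of each other: in this class the two halves do not part; this step is of the less uphill half. From class to class: of the 87 classes computed alike, the third whose median reaction energies are the most downhill (-107.9 kcal/mol to -31.5 kcal/mol) has its classes' saddle points at a median of 27%, the middle third 39%, the third at the uphill end (-9.5 kcal/mol to +39.7 kcal/mol) 51%; this step's class, at +11.2 kcal/mol, is of the last third; for related steps textbooks know this direction, the more downhill the earlier the saddle point, as the Hammond postulate. In this step's class the bonds have come within 2 points of the class's median in eight of ten or more of the steps: so much to allow for on a next step of the class.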